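A: The forecaster could see the drawn structures, the list of bonds that change, the level and the medium. It could see no number of the calculation. The step in front of it was this: `CC[C@:3]1(C2CCCC2)[CH2:4][C:7](=O)[O:2]1>>CC[C:3](C1CCCC1)=[O:2].O=[C:7]=[CH2:4]`

B: What kind of step is that?

A: As drawn, from left to right, this step is a [2+2] cycloreversion of a beta-lactone to a ketene and a carbonyl compound.

B: Read me the reactant before anything else.

A: The reactant `CC[C@:3]1(C2CCCC2)[CH2:4][C:7](=O)[O:2]1` holds a four-membered ring. Going round it, C3 is bonded to C4, C4 to C7, C7 to O2, and O2 back to C3. C3 is a quaternary carbon, carrying an ethyl group and a cyclopentyl group besides its two ring bonds. C4 is a methylene, and C7 bears the carbonyl oxygen outside the ring.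

B: And the right-hand side?

A: There stand the ketone `CC[C:3](=[O:2])C1CCCC1` and ketene `[CH2:4]=[C:7]=O`. C4-C3 and O2-C7 break. These two bonds lie opposite each other in the ring, so the ring falls into two pieces, one holding C3 with O2 and the other holding C4 with C7. C3-O2 rises to a double bond in the ketone, and C4-C7 rises to a double bond in the ketene.

B: What did the forecaster make of the two breaking bonds?

A: The forecaster reasoned that stretching C4-C3 would build positive charge on C3. It expected the two alkyl groups and a lone pair on O2 to stabilise that charge. It also expected the negative charge left on C4 to spread onto the carbonyl at C7.

B: And the other way round, with O2-C7 going first?

A: That would put an alkoxide on O2 and an acyl cation on C7; the forecaster mistakenly took that cation to be destabilised, though its own oxygen stabilises it by resonance, and judged this route far less favourable.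

B: What did it conclude for the lengths?

A: It concluded that C4-C3 would be much longer than O2-C7 at the transition state. It expected O2-C7 to be only modestly stretched there.

B: And the height of the barrier?

A: The forecaster reasoned that a ketone and a ketene would be far less stable than the intact ring. It expected ketene to be a high-energy product. From that strongly endothermic balance the forecaster inferred its figure for the barrier.

B: Where would the transition state sit on the path?

A: The forecaster argued that the reaction would be endothermic while the leading bond would break with the second hardly started. It concluded that the transition state would be central.

B: Now the calculation. Where do the two ring bonds start?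

A: The optimised reactant has C4-C3 measuring 1.55 Å at the reactant end of the path and O2-C7 measuring 1.36 Å.

B: And the carbon-carbon bond at the saddle point?

A: The optimised saddle point has C4-C3 measuring 2.36 Å at the transition state. The forecast of 2.25 Å for C4-C3 is 0.11 Å shorter than the calculated value and counts as a hit.

B: The other breaking bond?

A: The same structure has O2-C7 measuring 1.63 Å. The forecast of 1.85 Å for O2-C7 is 0.22 Å longer than the calculated value.

B: How high does all this lie in energy?

A: Barriers are counted from the reactant at its lowest located minimum; unless something else is named they are given in electronic energy with zero-point energy, in the gas phase, at ωB97M-V/def2-TZVP//B3LYP-D3(BJ)/def2-SVP. For the step as a whole the calculation finds a reaction energy in electronic energy with zero-point energy between the separate, relaxed molecules of the two sides at ωB97M-V/def2-TZVP//B3LYP-D3(BJ)/def2-SVP in the gas phase that comes to 23.1 kcal/mol.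

B: And the climb to the saddle point?

A: That climb comes out as a barrier in electronic energy with zero-point energy above the reactant at its lowest located minimum at ωB97M-V/def2-TZVP//B3LYP-D3(BJ)/def2-SVP in the gas phase that comes to 52.9 kcal/mol. The blind forecast of 60.0 kcal/mol for the barrier in electronic energy with zero-point energy above the reactant at its lowest located minimum at ωB97M-V/def2-TZVP//B3LYP-D3(BJ)/def2-SVP in the gas phase lies 7.1 kcal/mol over the calculated value.

B: What do the bonds look like at that point, apart from their lengths?

A: Bond orders are Wiberg bond orders in the IAO basis and charges are IAO charges, at B3LYP-D3(BJ)/def2-SVP. The two breaking bonds show a bond order of 0.32 for C4-C3 at the transition state and a bond order of 0.59 for O2-C7. The two remaining ring bonds carry a bond order of 1.37 for C4-C7 and a bond order of 1.31 for C3-O2.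

B: How far has each breaking bond come?

A: C4-C3 has made 67% of its change in bond order, and O2-C7 has made 45% of its change in bond order. The two breaking bonds have made 56% of their change in bond order on average.

B: How does the path run?

A: Along the path the bonds change in one stage, with a synchronicity of 0.80 at the transition state.

B: Where on the path does that leave the transition state?

A: The blind forecast that the transition state would be central holds: the transition state is central.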